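The one bond that has to form in `c1ccc([C:2]#[N+:4][N-:6][C:5](C2CCC2)=[CH2:1])cc1>>c1ccc([C:2]2=[N:4][N:6]=[C:5](C3CCC3)[CH2:1]2)cc1` is C2-C1. The step drawn here, read from left to right, is a 1,5-electrocyclisation of an N-vinyl nitrile imine.

Does any bond have to break outright? The drawing has none that does. C2-N4 goes from triple to double. C5-C1 drops to a single bond, and N6-C5 rises to a double bond. The ring drawn in the product has five atoms. C2 carries the phenyl ring, C5 carries the cyclobutyl ring, and C1 is a methylene end.

How close have C2 and C1 come at the transition state? The optimised saddle point has a C2-C1 distance of 2.40 Å at the transition state, set against a C2-C1 distance of 1.51 Å at the product end of the path.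

How far has each bond travelled by then? Here, by bond order is meant the Wiberg bond order in the IAO basis, by charge the IAO charge, at B3LYP-D3(BJ)/def2-SVP. C2-C1 has made 27% of its change in bond order at the transition state, with a C2-C1 bond order of 0.32. Two other bonds show a C2-N4 bond order of 1.97 and a C5-C1 bond order of 1.53. The pair at N6 shows an N6-C5 bond order of 1.30 and an N6-N4 bond order of 1.36.

Where does that place the saddle point on the path? The saddle point is early, and along the path the bonds change in one stage.

What charge do the two closing ends carry on the way in? The calculation has a charge of 0.05 e on C2 at the reactant end of the path and a charge of 0.05 e on C2 at the transition state. The other end shows a charge of -0.38 e on C1 at the reactant end of the path and a charge of -0.38 e on C1 at the transition state.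

How high is the climb? For this question, what follows is free energy (low modes after Grimme, 1 atm) at ωB97M-V/def2-TZVP on geometries from B3LYP-D3(BJ)/def2-SVP in the gas phase wherever nothing else is named, with each barrier counted from the reactant at its lowest located minimum. The calculation arrives at a barrier in free energy (low modes after Grimme, 1 atm) above the reactant at its lowest located minimum at ωB97M-V/def2-TZVP//B3LYP-D3(BJ)/def2-SVP in the gas phase that comes to 13.7 kcal/mol.

Does a surrounding continuum move it? Going from the gas phase to the SMD (solvation model based on density) continuum model of acetonitrile at B3LYP-D3(BJ)/def2-SVP, in electronic energy, moves the barrier, counted from the reactant at its lowest located minimum, by 0.3 kcal/mol, which counts as about the same.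

Where does the step end? The ring closure comes out with a reaction energy in free energy (low modes after Grimme, 1 atm) between the separate, relaxed molecules of the two sides at ωB97M-V/def2-TZVP//B3LYP-D3(BJ)/def2-SVP in the gas phase that comes to -48.7 kcal/mol.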